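`CO[C:1]([O:5][C@@H:6](C(C)C)[CH:9]=[CH2:3])=[CH2:8]`

Both reactions start from the same skeleton. You have a carbon, C1, that carries a methoxy group and a double bond to the methylene end C8. C1 is joined through O5 to C6, and C6 carries C9, which is double-bonded to C3.

What happens to these atoms? In both reactions C8-C3 forms and O5-C6 breaks. C1-O5 rises to a double bond and C6-C9 rises to a double bond. C8-C1 drops to a single bond and C9-C3 drops to a single bond. At the transition state the reacting atoms form a ring of six atoms, a boat in both members.

What differs? One group, the group on C6. Here is the isopropyl member, `CO[C:1]([O:5][C@@H:6](C(C)C)[CH:9]=[CH2:3])=[CH2:8]`, and here is the chloro member, `CO[C:1]([O:5][C@H:6](Cl)[CH:9]=[CH2:3])=[CH2:8]`. The change sits directly on an atom that loses a bond.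

What do you ask at this point? Does the group on C6 alter the barrier? How far has each bond come at the transition state? What charge sits on C6? Where does the step end?

Start with the barrier, and with a word on the energies: energies are given in electronic energy at ωB97M-V/def2-TZVP//B3LYP-D3(BJ)/def2-SVP in the gas phase, unless something else is named, and a barrier is counted from the reactant at its lowest located minimum. For this pair, from the chloro member to the isopropyl member the barrier in electronic energy above the reactant at its lowest located minimum at ωB97M-V/def2-TZVP//B3LYP-D3(BJ)/def2-SVP in the gas phase goes down by 2.9 kcal/mol, from 30.9 kcal/mol to 28.0 kcal/mol.

Now to the transition states, with a note on the quantities you will meet there: charges are IAO charges and bond orders are Wiberg bond orders in the IAO basis, at B3LYP-D3(BJ)/def2-SVP. The group stands on C6. The bond to ask about is O5-C6. How does it compare with C8-C3 in the isopropyl member? O5-C6 is further along than C8-C3 at the transition state of the isopropyl member. And in the chloro member? At the transition state of the chloro member, C8-C3 is less advanced than O5-C6.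

Set the two members side by side, and what do you find? The two members are about the same in the share of its change in bond order that C8-C3 has made, the share of its change in bond order that O5-C6 has made, the charge on C8 and the charge on C3, all at the transition state. Where on the path do these saddle points stand? The transition state is early in both members.

Now the atom that carries the group. The charge on C6 at the transition state of the chloro member, 0.01 e, is more negative than that at the transition state of the isopropyl member, 0.04 e. At the other end of the breaking bond, the calculation has O5 with a charge of -0.46 e at the transition state of the isopropyl member, and O5 with a charge of -0.44 e at the transition state of the chloro member.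

Where does the step end? The reaction energy in electronic energy between the separate, relaxed molecules of the two sides at ωB97M-V/def2-TZVP//B3LYP-D3(BJ)/def2-SVP in the gas phase for the isopropyl member, -34.0 kcal/mol, is higher than that for the chloro member, -35.8 kcal/mol.

Now back to the barrier: the barrier in electronic energy above the reactant at its lowest located minimum at B3LYP-D3(BJ)/def2-SVP in the gas phase for the chloro member, 25.8 kcal/mol, is higher than that for the isopropyl member, 22.0 kcal/mol.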